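`CC(C)(C)O[C:8]1=[C:5](C)[N:2](C)[C:9](=[O:1])[C:6]1=O`

The bonds at stake are N2-C9 and C9-C6, in `CC(C)(C)O[C:8]1=[C:5](C)[N:2](C)[C:9](=[O:1])[C:6]1=O>>CC(C)(C)O[C:8](/[C:5](C)=[N:2]/C)=[C:6]=O.[C-:9]#[O+:1]`. The step drawn here, read from left to right, is a loss of carbon monoxide from a pyrrole-2,3-dione to an imidoylketene. Both of these bonds break, and no new bond joins atoms that were apart on the left. The left side is one molecule, a five-membered ring of one nitrogen and four carbons. Its atoms run N2, C9, C6, C8, C5 and back to N2. C9 is a carbonyl carbon bearing O1 and bonded to the ring nitrogen N2, and C6 bears a carbonyl oxygen that has no label. N2 and C5 each carry a methyl group, and C8 carries a tert-butoxy group through its oxygen. C8-C5 is drawn as the ring's carbon-carbon double bond. The right side holds two molecules. One is the open-chain imidoylketene `C/[N:2]=[C:5](\C)[C:8](=[C:6]=O)OC(C)(C)C`, in which C8-C5 drops to a single bond, N2-C5 rises to a double bond and C6-C8 rises to a double bond, with C6 doubly bonded to its oxygen as well. The other is carbon monoxide `[C-:9]#[O+:1]`, built from C9 and O1, with C9-O1 drawn as a triple bond, a formal negative charge on C9 and a formal positive charge on O1. Each reaction energy is taken between the separate, relaxed molecules of the two sides; both levels are run on one set of geometries, from B3LYP-D3(BJ)/def2-SVP; the energies are electronic, in the gas phase. This step's reaction energy is 48.9 kcal/mol at B3LYP-D3(BJ)/def2-SVP and 37.3 kcal/mol at ωB97M-V/def2-TZVP: a shift of -11.6 kcal/mol. In this class, with 226 steps counted, the shift has a median of -10.5 kcal/mol, eight of ten from -11.2 kcal/mol to -9.6 kcal/mol; among those counted, this step lies under that span. For a further step of this class, the class's rule gives its reaction energy at ωB97M-V/def2-TZVP as the one at B3LYP-D3(BJ)/def2-SVP less 10.5 kcal/mol, usually to within 0.9 kcal/mol, that span's farthest reach from its median; it is the shift's spread that the margin measures: how near either level comes to the true value is another matter. Worked on this step, 48.9 kcal/mol less 10.5 kcal/mol makes 38.4 kcal/mol, where ωB97M-V/def2-TZVP gives 37.3 kcal/mol; the difference, 1.1 kcal/mol, is outside the margin.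

How often such an estimate holds was counted on some computed cases of the class; for further cases it may hold less often.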